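`C1C[CH2:3]/[C:2]1=[O+:5]\[O-:9]`

A review of this case starts from the drawing. The ring carbon C2 of a four-membered ring bears O5, O5 bears the end oxygen O9, and the neighbouring ring carbon C3 carries the hydrogen H3. The step as drawn is `C1C[CH2:3]/[C:2]1=[O+:5]\[O-:9]>>C1C[CH:3]=[C:2]1[O:5][OH:9]`. As drawn, from left to right, this step is a 1,4-shift of a hydrogen from the syn alkyl group of a carbonyl oxide to its end oxygen. The H3-C3 bond breaks and the H3-O9 bond forms, while C3-C2 rises to a double bond and C2-O5 drops to a single bond.

From these structures one would expect the ring to make the approach of H3 to O9 costly. The forecaster reasoned that bringing these atoms into line would demand distortion at the compressed ring. It also expected the double bond forming inside the small ring to add a cost already felt on the way to the saddle point. The nucleophilic end oxygen and the weakening of the bond to H3 should work against these costs. The forecaster concluded that the barrier should lie somewhat above that of an open-chain analogue. The forecaster judged that the change to a hydroperoxide should release energy, with a new oxygen-hydrogen bond and a carbon-carbon double bond to gain. It expected the ring double bond to trim that gain.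

The level is ωB97M-V/def2-TZVP//B3LYP-D3(BJ)/def2-SVP in the gas phase and the energies are given in electronic energy, unless something else is named; a barrier is counted from the minimum at the reactant end of the path. The calculation finds a barrier in electronic energy above the minimum at the reactant end of the path at ωB97M-V/def2-TZVP//B3LYP-D3(BJ)/def2-SVP in the gas phase that comes to 19.4 kcal/mol. On the height of the saddle point, the blind forecast of 20.0 kcal/mol for the barrier in electronic energy above the minimum at the reactant end of the path at ωB97M-V/def2-TZVP//B3LYP-D3(BJ)/def2-SVP in the gas phase was 0.6 kcal/mol too high, which counts as a hit.

That figure is a bare electronic energy, and other kinds of energy start from it. Zero-point energy is the vibrational energy that every molecule retains even at absolute zero. With that term included, the step shows a barrier in electronic energy with zero-point energy above the minimum at the reactant end of the path at ωB97M-V/def2-TZVP//B3LYP-D3(BJ)/def2-SVP in the gas phase that comes to 17.2 kcal/mol. Enthalpy brings a barrier in enthalpy above the minimum at the reactant end of the path at ωB97M-V/def2-TZVP//B3LYP-D3(BJ)/def2-SVP in the gas phase that comes to 16.7 kcal/mol. The harmonic treatment of free energy comes with a barrier in free energy (harmonic, 1 atm) above the minimum at the reactant end of the path at ωB97M-V/def2-TZVP//B3LYP-D3(BJ)/def2-SVP in the gas phase that comes to 18.0 kcal/mol. Its counterpart for the low modes is a barrier in free energy (low modes after Grimme, 1 atm) above the minimum at the reactant end of the path at ωB97M-V/def2-TZVP//B3LYP-D3(BJ)/def2-SVP in the gas phase that comes to 17.8 kcal/mol. On the other standard state, the step has a barrier in free energy (harmonic, 1 M) above the minimum at the reactant end of the path at ωB97M-V/def2-TZVP//B3LYP-D3(BJ)/def2-SVP in the gas phase that comes to 18.0 kcal/mol and a barrier in free energy (low modes after Grimme, 1 M) above the minimum at the reactant end of the path at ωB97M-V/def2-TZVP//B3LYP-D3(BJ)/def2-SVP in the gas phase that comes to 17.8 kcal/mol.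

The structures can also stay fixed while the method changes. Keeping the structures of the saddle point and of the minima on both sides as B3LYP-D3(BJ)/def2-SVP gave them, the barrier in electronic energy above the minimum at the reactant end of the path in the gas phase is 19.2 kcal/mol at B3LYP-D3(BJ)/def2-SVP, 21.7 kcal/mol at B3LYP/6-31G(d), 20.4 kcal/mol at M06-2X/6-31G(d), 22.0 kcal/mol at ωB97X-D/6-311+G(d,p) and 19.4 kcal/mol at ωB97M-V/def2-TZVP. Set against the level of the geometry, in electronic energy in the gas phase, the change from B3LYP-D3(BJ)/def2-SVP to B3LYP/6-31G(d)//B3LYP-D3(BJ)/def2-SVP raises the barrier, counted from the minimum at the reactant end of the path, by 2.4 kcal/mol. In the same comparison, in electronic energy in the gas phase, the change from B3LYP-D3(BJ)/def2-SVP to M06-2X/6-31G(d)//B3LYP-D3(BJ)/def2-SVP raises the barrier, counted from the minimum at the reactant end of the path, by 1.1 kcal/mol. In electronic energy in the gas phase, the change from B3LYP-D3(BJ)/def2-SVP to ωB97X-D/6-311+G(d,p)//B3LYP-D3(BJ)/def2-SVP raises the barrier, counted from the minimum at the reactant end of the path, by 2.8 kcal/mol.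

Two continuum media come last, each in two models. Going from the gas phase to a conductor-like polarizable continuum model of acetonitrile at B3LYP-D3(BJ)/def2-SVP, in electronic energy, raises the barrier, counted from the minimum at the reactant end of the path, by 3.7 kcal/mol, and going from the gas phase to the SMD (solvation model based on density) continuum model of acetonitrile at B3LYP-D3(BJ)/def2-SVP, in electronic energy, raises the barrier, counted from the minimum at the reactant end of the path, by 3.2 kcal/mol. For the second medium, going from the gas phase to a conductor-like polarizable continuum model of toluene at B3LYP-D3(BJ)/def2-SVP, in electronic energy, raises the barrier, counted from the minimum at the reactant end of the path, by 1.9 kcal/mol, and going from the gas phase to the SMD (solvation model based on density) continuum model of toluene at B3LYP-D3(BJ)/def2-SVP, in electronic energy, raises the barrier, counted from the minimum at the reactant end of the path, by 1.4 kcal/mol.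

The path ends at the hydroperoxide `OOC1=CCC1`. The step closes with a reaction energy in electronic energy between the minima at the two ends of the path at B3LYP-D3(BJ)/def2-SVP in the gas phase that comes to -17.3 kcal/mol. The path also carries a reaction energy in electronic energy between the minima at the two ends of the path at ωB97M-V/def2-TZVP//B3LYP-D3(BJ)/def2-SVP in the gas phase that comes to -19.1 kcal/mol. As to the end of the path, the blind forecast of -14.0 kcal/mol for the reaction energy in electronic energy between the minima at the two ends of the path at ωB97M-V/def2-TZVP//B3LYP-D3(BJ)/def2-SVP in the gas phase was 5.1 kcal/mol too high.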